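A: What did the forecaster have to go on? Only the drawn structures, the list of bonds that change, and the questions asked. It had no geometry and no energy from any calculation.

B: Then let us read the same drawing. The reactant is `C[C@@H:6]([OH:9])[CH2:7]NC=O`.

A: C6 bears a methyl group and the hydroxyl oxygen O9. Its neighbour C7 bears H7 and the nitrogen of the formamide group. In the products, `C[CH:6]=[CH:7]N[CH+][O-]` and `[OH2:9]`, the former H7 sits on O9.

B: So O9-H7 forms, while C7-H7 breaks and C6-O9 breaks. The reacting atoms close a ring of four atoms at the transition state.

A: The forecaster reasoned that such a four-membered arrangement would be costly because the hydrogen would have to move along a bent line. It also thought that the hydroxyl group would be a poor leaving group with nothing to assist it.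

B: Did it see anything in the substituents?

A: The forecaster argued that the methyl group on C6 should stabilise positive character there as the carbon-oxygen bond lengthens. It expected the nitrogen lone pair to conjugate with the emerging double bond and so to stabilise the forming product. The forecaster concluded that both effects should pull the barrier down without removing the cost of the four-centre geometry.

B: And the geometry at the saddle point?

A: The forecaster pictured the loosening of C6-O9 as the dominant motion, so it expected that bond to be substantially stretched. The new O9-H7 bond should, in the forecaster's view, be clearly formed but beyond its final length. With one bond mostly broken and the other partly formed, the forecaster judged that the transition state would be central.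

The energies at ωB97X-D3/def2-TZVP are electronic energies in the gas phase, each side as the set optimised it, the molecules of a side together as one complex: the energies and the saddle point come from the data set of Grambow, Pattanaik and Green, which checked that the motion of the imaginary mode fits the bonds that change and reports no path followed down from the saddle point. Ours, at B3LYP-D3(BJ)/def2-SVP on the set's geometries, are the bond orders (Wiberg, IAO basis), the IAO charges and any energy named at that level.

B: Take the new bond to hydrogen first. What does the optimised saddle point show?

A: It has O9-H7 at 1.10 Å at the transition state, beside O9-H7 at 0.96 Å in the products' complex. On that distance, the blind forecast of 1.30 Å for O9-H7 at the transition state came out 0.20 Å too long.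

B: How long is the carbon-oxygen bond?

A: The reactant has C6-O9 at 1.41 Å in the reactant. The saddle point has C6-O9 at 1.56 Å at the transition state. The forecast of 2.00 Å for C6-O9 came out 0.44 Å too long.

B: And the bond from C7 to H7?

A: In the reactant the geometry shows C7-H7 at 1.09 Å in the reactant. At the saddle point it shows C7-H7 at 1.68 Å at the transition state.

B: Lengths are one measure. How far has each bond come by bond order?

A: On the two bonds to H7: O9-H7 stands at 62% of its change in bond order, and C7-H7 stands at 68% of its change in bond order. For the third bond, C6-O9 stands at 23% of its change in bond order. C7-H7 is further along than C6-O9 at the transition state. The forecaster's guess that the loosening of C6-O9 would dominate does not hold.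

B: What of the charges on C7 and H7?

A: The analysis finds C7 with a charge of -0.16 e in the reactant and C7 with a charge of -0.40 e at the transition state. The hydrogen appears as H7 with a charge of 0.14 e in the reactant and H7 with a charge of 0.30 e at the transition state.

B: And averaged over the three bonds?

A: The three forming and breaking bonds have made 51% of their change in bond order on average. As to where the saddle point stands between the two sides, the blind forecast that the transition state would be central holds: this is a central transition state.

B: Now the energies. What separates the two sides?

A: The calculation gives a reaction energy of 12.3 kcal/mol. The back reaction faces a 55.6 kcal/mol reverse barrier above the products' complex.

B: And the forward climb?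

A: The elimination has a barrier above the reactant that comes to 67.9 kcal/mol. Against that height, the blind forecast of 61.0 kcal/mol for the barrier came out 6.9 kcal/mol too low.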